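`F[C:8]F.CO[C:9]1=[CH:3]CCC1=O`

Notes to self on this step. C9 carries a methoxy group and sits next to the ketone carbon of a five-membered ring. C3 is its partner in the double bond, carries one hydrogen and is joined to a ring methylene. C8 is a bare carbene carbon with two fluorines on it. As drawn: `F[C:8]F.CO[C:9]1=[CH:3]CCC1=O>>CO[C@@:9]12C(=O)CC[C@@H:3]1[C:8]2(F)F`.

The step drawn here, read from left to right, is an addition of a singlet carbene to an alkene (cyclopropanation).

C8-C9 and C8-C3 are the new bonds, and C9-C3 drops to a single bond. The product has a three-membered ring fused to the five-membered ring.

From the structures one would expect the empty p orbital of the carbene to seek the pi density of the double bond. The forecaster reasoned that the fluorine lone pairs would make the carbene far less reactive than bare methylene. It reasoned that the methoxy group on C9 would feed the double bond, and that the ketone next to C9 would drain it. The forecaster concluded that the net nucleophilicity should be roughly ordinary, and that the barrier should sit somewhat below that of a plain alkene. For the reaction energy, two new sigma bonds replacing one pi bond and the carbene's lone pair should make the step strongly downhill. The forecaster expected the stability of the fluorinated carbene to temper that gain, and the new ring and the lost conjugation should temper it too.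

Now the calculation. What follows is electronic energy at ωB97M-V/def2-TZVP on geometries from B3LYP-D3(BJ)/def2-SVP in the gas phase wherever nothing else is named, with each barrier counted from the separated molecules. The saddle point comes out with a barrier in electronic energy above the separated molecules at ωB97M-V/def2-TZVP//B3LYP-D3(BJ)/def2-SVP in the gas phase that comes to 6.8 kcal/mol. On the height of this climb, the blind forecast of 8.0 kcal/mol for the barrier in electronic energy above the separated molecules at ωB97M-V/def2-TZVP//B3LYP-D3(BJ)/def2-SVP in the gas phase was 1.2 kcal/mol too high, which counts as a hit.

Next, the other kinds of energy. Zero-point energy is the vibrational energy that every molecule keeps even in its lowest state. With that term included, the calculation has a barrier in electronic energy with zero-point energy above the separated molecules at ωB97M-V/def2-TZVP//B3LYP-D3(BJ)/def2-SVP in the gas phase that comes to 8.1 kcal/mol. Thermal terms come next, with a barrier in enthalpy above the separated molecules at ωB97M-V/def2-TZVP//B3LYP-D3(BJ)/def2-SVP in the gas phase that comes to 7.6 kcal/mol. Then entropy enters, and we get a barrier in free energy (harmonic, 1 atm) above the separated molecules at ωB97M-V/def2-TZVP//B3LYP-D3(BJ)/def2-SVP in the gas phase that comes to 19.5 kcal/mol. Swapping the treatment of the soft vibrations gives a barrier in free energy (low modes after Grimme, 1 atm) above the separated molecules at ωB97M-V/def2-TZVP//B3LYP-D3(BJ)/def2-SVP in the gas phase that comes to 20.1 kcal/mol. Going back to the harmonic treatment with the other standard state, there is a barrier in free energy (harmonic, 1 M) above the separated molecules at ωB97M-V/def2-TZVP//B3LYP-D3(BJ)/def2-SVP in the gas phase that comes to 17.6 kcal/mol. Combining both choices gives a barrier in free energy (low modes after Grimme, 1 M) above the separated molecules at ωB97M-V/def2-TZVP//B3LYP-D3(BJ)/def2-SVP in the gas phase that comes to 18.2 kcal/mol.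

Up to here every barrier starts from the separated molecules. The other zero is the complex of the two partners. From that start the calculation has a barrier in electronic energy above the complex of the two partners at ωB97M-V/def2-TZVP//B3LYP-D3(BJ)/def2-SVP in the gas phase that comes to 8.0 kcal/mol. The same saddle point also shows a barrier in free energy (low modes after Grimme, 1 M) above the complex of the two partners at ωB97M-V/def2-TZVP//B3LYP-D3(BJ)/def2-SVP in the gas phase that comes to 10.3 kcal/mol. The two zeros stand apart at the geometry level as well. Counted from the complex of the two partners the barrier in electronic energy at B3LYP-D3(BJ)/def2-SVP in the gas phase is 4.8 kcal/mol higher than counted from the separated molecules. Keep basis-set superposition in mind: with a double-zeta basis, partners that sit close use each other's basis functions, so the complex and the saddle point both come out a few kcal/mol too low relative to the separated molecules.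

That leaves where the step leads. The path spans a reaction energy of -39.4 kcal/mol in electronic energy between the minima at the two ends of the path at ωB97M-V/def2-TZVP//B3LYP-D3(BJ)/def2-SVP in the gas phase. The same two minima show a reaction energy of -41.0 kcal/mol in electronic energy between the minima at the two ends of the path at B3LYP-D3(BJ)/def2-SVP in the gas phase. The full reaction comes to a reaction energy of -40.6 kcal/mol in electronic energy between the separate, relaxed molecules of the two sides at ωB97M-V/def2-TZVP//B3LYP-D3(BJ)/def2-SVP in the gas phase. The blind forecast of -42.0 kcal/mol for the reaction energy in electronic energy between the separate, relaxed molecules of the two sides at ωB97M-V/def2-TZVP//B3LYP-D3(BJ)/def2-SVP in the gas phase was 1.4 kcal/mol too low, which counts as a hit.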